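The bonds that form and break are the first thing to read from the step itself: `[Pd:4](<-[P:1](C)(C)C)([C@@H:6](C(=O)OC)[CH2:3]c1oc(-c2cc(nc(c2)-c2ccsc2)-c2ccccc2Cl)cc1)[Br:5]>>[PdH:4]<-1(<-[CH:3](=[CH:6]1C(OC)=O)c1oc(-c2cc(-c3cscc3)nc(-c3ccccc3Cl)c2)cc1)(<-[P:1](C)(C)C)[Br:5]`. In the drawing Pd4-H3 forms while C3-H3 breaks; C3 joins Pd4 as part of the bound alkene. The step is the loss of a beta hydrogen from a palladium alkyl to the metal. C6, bonded to Pd4, carries a methyl ester, and its neighbour C3 carries a furan ring. The far side of that furan leads to a pyridine ring, which bears a chlorophenyl group and a thiophene ring. In the starting complex Pd4 carries trimethylphosphine and bromide. Both energies and geometries were taken from OrbMol v2, a neural network potential. At the start H3 and C3 are held by Pd4 in an agostic contact that is not drawn.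

The forecast was made blind, from the structures, the kind of step and a remark on the starting form, with no number in view. The forecaster took the start for a primed species, with C3-H3 leaning into the open site on palladium and C6 sitting opposite the phosphine, and it reasoned that the new hydride would then form opposite bromide, a weak partner, while the alkene stayed opposite the phosphorus, the best arrangement on offer. Much of the bond weakening seemed already paid for at the start, so little motion was needed and the barrier looked small. The ester on C6 appeared to strengthen the metal-carbon bond and to pull electron density away, which slowed the transfer somewhat, while the furan on C3 weakened C3-H3 and stabilised the forming alkene, which helped. The remote pyridine, aryl and thiophene groups seemed to add almost nothing beyond dispersion. Although the product alkene looked like a good acceptor for the metal, a strong alkyl bond was being traded for a hydride and a side-on alkene, and the forecaster therefore called the step slightly uphill. It pictured the saddle as late, with the hydride almost formed and the carbon-hydrogen bond well stretched.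

OrbMol v2 was fitted to ωB97M-V/def2-TZVPD, and a small network taught at this level on like steps corrected its electronic energies. Zero-point energy is left out of the electronic energies, and a hydrogen moves in this step. Values are gas-phase electronic energy, measured from the starting form. The path runs over a saddle point 1.7 kcal/mol above the start. A single initial conformer stands behind the barrier. The end lies 3.8 kcal/mol below the start. How did the forecast of the energies fare? The forecast of 5.0 kcal/mol for the barrier came out 3.3 kcal/mol too high. The guess for the end minus the start, 3.0 kcal/mol, turned out 6.8 kcal/mol too high. In one direction, forward or back, the barrier lies near the method's error. The remaining steps of the cycle were left out.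

What does the saddle point look like? C3-H3 runs from 1.23 Å in the first minimum to 1.66 Å at the transition state. The guess for C3-H3 in the transition structure, 1.48 Å, lay 0.18 Å too short. Pd4-H3 is 1.56 Å at the saddle and 1.54 Å in the second minimum. The guess of 1.62 Å for Pd4-H3 at the saddle point lay 0.06 Å too long. Pd4-C3 is 2.28 Å in the first minimum and 2.24 Å at the saddle point. In the first minimum Pd4-C6 is 2.05 Å, at the transition state 2.14 Å, in the second minimum 2.29 Å. C6-C3 passes from 1.48 Å in the first minimum to 1.41 Å at the transition state and to 1.36 Å in the second minimum. The bromide and the phosphine come next. Pd4-Br5 is 2.44 Å in the first minimum, 2.50 Å at the saddle point and 2.55 Å in the second minimum. At the saddle point Pd4-P1 is 2.29 Å; it is 2.33 Å in the first minimum and 2.24 Å in the second minimum. In the first minimum the angle C6-Pd4-Br5 is 97°, at the saddle point 96°, in the second minimum 87°. What is the arrangement at the end of the step? On Pd4, C6 lies opposite P1 at the start and the former H3 opposite Br5 at the end, and no rearranged form was computed. At the end the two groups on the bound alkene stand on opposite sides of the double bond.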